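The forecaster thought of a ring falling apart when it saw `O=[c:5]1[o:7][n:1][c:2](-[c:4]2cccc(-c3ccc(F)cc3)c2)[o:6]1>>O=[C:5]=[O:7].Fc1ccc(-c2ccc[c:4]([N:1]=[C:2]=[O:6])c2)cc1`. The step drawn here, read from left to right, is a loss of carbon dioxide from a dioxazolone to an isocyanate (the Lossen type).

I read the drawing myself before I go on. The ring has five members. Going round it I meet C5, O7, N1, C2 and O6. C5 carries the exocyclic carbonyl oxygen and sits between O6 and O7. C2 carries the aryl group through C4. That aryl group has a fluorophenyl ring on it, and no bond of that outer ring changes. N1 and C2 are neighbours in the ring, so the aryl shift from C2 to N1 spans one ring bond.

What has to happen? I list it. C4-N1 forms. C4-C2 breaks. N1-O7 breaks. C5-O6 breaks. That makes one bond formed and three broken. C5 leaves with O7 and the exocyclic oxygen as carbon dioxide. N1, C2 and O6 remain as the isocyanate, with C4 now on nitrogen. I am sure of that much, because the drawing says it.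

I follow the forecaster now. The forecaster reasoned that the weak nitrogen-oxygen bond would be given up. It reasoned that a very stable triatomic molecule and a cumulated isocyanate would be released. It concluded that the step should be heavily downhill. The forecaster expected an early transition state because so much energy should come free. It pictured the aryl migration only begun at that point. It expected C4-C2 to be stretched modestly beyond a normal single bond. It expected C5-O6 to be stretched somewhat further and to be still far from broken. It guessed a figure for each of those two distances. It thought that the step should go on moderate heating. It thought that four bonds would still have to reorganise through a bridged geometry. It guessed its barrier from those two thoughts.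

I take these one at a time, and I begin with geometry. The first distance to settle belongs to the bond that the aryl group must leave. The ring starts with C4-C2 at 1.46 Å at the reactant end of the path. The path reaches C4-C2 at 1.53 Å at the transition state. The forecast of 1.65 Å for C4-C2 is 0.12 Å longer than the calculated value and counts as a hit.

I move on to the ring bond that opens at C5. Here I note C5-O6 at 1.38 Å at the reactant end of the path. Then I note C5-O6 at 2.09 Å at the transition state. The forecast of 1.72 Å for C5-O6 is 0.37 Å shorter than the calculated value.

Two distances are left, and I want them both before I touch any energy. For the nitrogen-oxygen bond I have N1-O7 at 1.40 Å at the reactant end of the path, then N1-O7 at 1.94 Å at the transition state. The new bond to nitrogen shows C4-N1 at 2.14 Å, then C4-N1 at 1.39 Å at the product end of the path.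

What about the energy? The level is ωB97M-V/def2-TZVP//B3LYP-D3(BJ)/def2-SVP in the gas phase and the energies are given in electronic energy, unless something else is named; a barrier is counted from the minimum at the reactant end of the path. The overall balance is a reaction energy in electronic energy between the minima at the two ends of the path at ωB97M-V/def2-TZVP//B3LYP-D3(BJ)/def2-SVP in the gas phase that comes to -40.8 kcal/mol. Now the height of the climb. The calculation gives a barrier in electronic energy above the minimum at the reactant end of the path at ωB97M-V/def2-TZVP//B3LYP-D3(BJ)/def2-SVP in the gas phase that comes to 45.0 kcal/mol. The blind forecast of 28.0 kcal/mol for the barrier in electronic energy above the minimum at the reactant end of the path at ωB97M-V/def2-TZVP//B3LYP-D3(BJ)/def2-SVP in the gas phase lies 17.0 kcal/mol under the calculated value.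

What kind of path is this? The path has a single stage.

I need one more measure for the bonds. By bond order is meant the Wiberg bond order in the IAO basis, by charge the IAO charge, at B3LYP-D3(BJ)/def2-SVP. The breaking bonds give C4-C2 with a bond order of 0.84 at the transition state, N1-O7 with a bond order of 0.35 and C5-O6 with a bond order of 0.22. The forming bond gives C4-N1 with a bond order of 0.18. Beside them stand C2-O6 with a bond order of 1.49 and O7-C5 with a bond order of 1.66.

I check the two ring oxygens as well. For one I have O7 with a charge of -0.21 e at the reactant end of the path, then O7 with a charge of -0.31 e at the transition state. For the other I have O6 with a charge of -0.30 e at the reactant end of the path, then O6 with a charge of -0.46 e at the transition state.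

Now the sequence. Along the path N1-O7 changes before C4-N1, and along the path C5-O6 changes before C4-C2.

How far has each bond come? C4-C2 has made 21% of its change in bond order at the transition state, and C4-N1 has made 16% of its change in bond order. N1-O7 has made 65% of its change in bond order, and C5-O6 has made 78% of its change in bond order. The four forming and breaking bonds have made 45% of their change in bond order on average. Beside that figure I set a synchronicity of 0.61 at the transition state. The blind forecast that the transition state would be early does not hold: the saddle point is central.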